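`[C-:9]#[O+:3].[H]/N=C\[C:1](=O)[N:4](C)C`

Three groups sit on C1 in `[H]/N=C\[C:1](=O)[N:4](C)C`: a carbonyl oxygen, the nitrogen N4 with its two methyl groups, and an imine carbon whose nitrogen carries a hydrogen. This molecule is an amide, with C1 as its carbonyl carbon. The partner `[C-:9]#[O+:3]` is carbon monoxide, with C9 triply bonded to O3, the formal negative charge on C9 and the formal positive charge on O3. The whole step as drawn is `[C-:9]#[O+:3].[H]/N=C\[C:1](=O)[N:4](C)C>>[H]/N=C\[C:1](=O)[C:9](=[O:3])[N:4](C)C`.

The bonds that change in this step: a carbon-carbon bond forms, a carbon-nitrogen bond forms, a carbon-nitrogen bond breaks and a carbon-oxygen triple bond becomes a double bond; the members of its class, steps that start from two molecules, drawn from a public data set and recomputed here, share this pattern. The class takes in which changing bonds share an atom and leaves out all else in a structure; in size the members go up to 10 non-hydrogen atoms.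

Which atom takes up the new bonds? C9 does, in both cases: C1-C9 forms and N4-C9 forms, and C9 goes from one neighbour to three.

What is lost? N4-C1 breaks, and C1 has no bond to N4 in the product. The triple bond C9-O3 is drawn as a double bond there, and the formal charges on C9 and O3 are gone.

What do the reacting atoms form at the saddle point? Three of the four labelled atoms form a ring there, and the other labelled atom lies outside it.

What is new in the product? C9 stands between C1 and N4. C1 is now a ketone carbon bearing C9, and C9 is an amide carbon bearing O3 and N4.

In this class two molecules meet at the saddle point; its barriers here are measured from the separated molecules, at B3LYP-D3(BJ)/def2-SVP, on that level's own geometries and harmonic frequencies, each gas ideal at 1 atm, 298.15 K. The Gibbs free energy of activation is the electronic barrier plus the changes in zero-point energy and thermal enthalpy, plus the entropy term, which is minus the temperature times the change in entropy. This step's barrier: 52.6 kcal/mol in electronic energy, 64.4 kcal/mol in free energy; the correction is +11.8 kcal/mol. At the saddle point the two partners travel and tumble as one body; the free motion that is lost shows in the entropy term, +12.4 kcal/mol by itself. 66 steps of the class are counted: their median correction is +10.5 kcal/mol, and four of five run from +9.5 kcal/mol to +11.4 kcal/mol; this step's correction lies over that range. For a further step of the class: its electronic barrier plus 10.5 kcal/mol, margin 1.0 kcal/mol: enough in at least four of five counted steps. The rule's answer for this step is 63.1 kcal/mol, the calculated barrier 64.4 kcal/mol; they part by 1.3 kcal/mol: outside the margin. On the same geometries the more reliable ωB97M-V/def2-TZVP gives this step an electronic barrier of 59.7 kcal/mol.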